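`CCO[C:8]1=[C:1](C#N)[C@@H:6]2O[C@H:7]1[CH:5]=[CH:2]2`

I start with what sits where. C8 carries the ethoxy group and C1 carries the cyano group. C8 and C1 share a double bond. C6 stands next to C1, and C7 stands next to C8. Each of C6 and C7 holds one hydrogen and is bonded to the bridging oxygen. C2 and C5 share the other double bond, with C2 bonded to C6 and C5 bonded to C7. I write the step out: `CCO[C:8]1=[C:1](C#N)[C@@H:6]2O[C@H:7]1[CH:5]=[CH:2]2>>CCO[c:8]1[c:1](C#N)[cH:6]o[cH:7]1.[CH:2]#[CH:5]`. As drawn, from left to right, this step is a retro-Diels-Alder loss of an alkyne from a 7-oxanorbornadiene to a furan. The drawing tells me which bonds go. C6-C2 breaks. C7-C5 breaks. Two bonds break and none forms as drawn. C2 and C5 leave as the alkyne, and the oxygen ring remains as a furan carrying both groups.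

What would one expect from this drawing? The forecaster pictured one concerted event with a single transition state. The forecaster reasoned that stretching C7-C5 would spread radical character from C7 onto C1 where the cyano group could stabilize it. It reasoned that stretching C6-C2 would put that character on C8 with only the ethoxy group to help. The forecaster concluded that C7-C5 would run ahead of C6-C2. The forecaster expected a strongly downhill reaction toward the furan, so it judged that the transition state would be early. It reasoned that the furan ring and the ethoxy donor should bring the barrier down a little.

Now I follow the path. By bond order is meant the Wiberg bond order in the IAO basis. Unless something else is named, an energy here is an electronic energy at B3LYP-D3(BJ)/def2-SVP in the gas phase, and a barrier is counted from the minimum at the reactant end of the path. I keep my eye on C6-C2 and C7-C5. 2% into the stretch of the path in which the bonds change, the electronic energy at B3LYP-D3(BJ)/def2-SVP in the gas phase stands at 6.1 kcal/mol above the minimum at the reactant end of the path; C6-C2 is 1.62 Å long (bond order 0.93), C7-C5 is 1.68 Å long (0.90).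

Do C6-C2 and C7-C5 change together or one after the other? C6-C2 is half changed at 49% of the stretch of the path in which the bonds change, and C7-C5 is half changed at 45% of that stretch. The blind forecast that C7-C5 would change before C6-C2 along the path stays open: the calculation does not settle it.

I look again at C6-C2 and C7-C5. 49% into the stretch of the path in which the bonds change, the electronic energy at B3LYP-D3(BJ)/def2-SVP in the gas phase stands at 41.6 kcal/mol above the minimum at the reactant end of the path; C6-C2 is 2.08 Å long (bond order 0.49), C7-C5 is 2.18 Å long (0.43). The point at 49% of that stretch is not the path's end: its energy stands 19.6 kcal/mol above the minimum at the product end of the path. The calculation finds a 22.0 kcal/mol reaction energy in electronic energy between the minima at the two ends of the path at B3LYP-D3(BJ)/def2-SVP in the gas phase. The blind forecast of a strongly downhill reaction does not hold at this level: the step is uphill in electronic energy. On the shape of the path, the blind forecast that the path would run in one stage holds: the path has a single stage.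

Where does the transition state lie? The transition state lies at 56% of the stretch of the path in which the bonds change. The blind forecast that the transition state would be early does not hold: judged by how far the bond changes have come at the transition state, 63% on average (under 40% early, over 60% late), the transition state is late; the per cent of the stretch says where it lies on the way, which is another measure.

How high is the top? One computed value is a 47.4 kcal/mol barrier in electronic energy above the minimum at the reactant end of the path at ωB97M-V/def2-TZVP//B3LYP-D3(BJ)/def2-SVP in the gas phase. Beside it stands a 42.5 kcal/mol barrier in electronic energy above the minimum at the reactant end of the path at B3LYP-D3(BJ)/def2-SVP in the gas phase. The blind forecast of 28.0 kcal/mol for the barrier in electronic energy above the minimum at the reactant end of the path at B3LYP-D3(BJ)/def2-SVP in the gas phase lies 14.5 kcal/mol under the calculated value.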